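`C([NH:6][CH:5]1[CH2:3][CH2:2][N:7]([CH2:1][CH2:4]1)c1n(c2c(n1)cccc2)Cc1ccc(cc1)F)C1CCOCC1`

The part that moves is the saturated nitrogen ring C2-C3-C5-C4-C1-N7 in `C([NH:6][CH:5]1[CH2:3][CH2:2][N:7]([CH2:1][CH2:4]1)c1n(c2c(n1)cccc2)Cc1ccc(cc1)F)C1CCOCC1`. Going round it, N7 is bonded to C1 and C2, C1 to C4, C2 to C3, and both C3 and C4 to C5. The ring carbons C1 to C4 are methylene groups, and C5 is a methine carbon standing across the ring from N7.

The motion is a piperidine ring leaving its chair.

On C5 sits N6, a secondary amine whose other bond leads through a methylene group to an oxane ring. On N7 sits a benzimidazole, joined through the carbon that lies between its nitrogen atoms. One of those nitrogen atoms carries a benzyl group with fluorine at the para position. The benzimidazole and the oxane ring hang from opposite ends of the moving ring, while the methylene groups between them carry only hydrogen.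

The drawing leaves several questions open. Is N6 axial or equatorial at the start? What shape does the ring reach at the end of the path? Does N7 stay pyramidal or move towards planar at the top? How deep is the ring's pucker at each point? How high are the top and the end?

A neural network potential named OrbMol v2 yielded the geometries and energies.

Take the shape first, point by point. The chair is the one in which N6 on C5 is axial. A chair with an axial group need not be the lower of the ring's two chairs. A chair stands at the start and a twist-boat at the end. The sum of the three bond angles at N7 goes from about 345° in the chair to 351° at the top and to about 345° in the twist-boat. The ring's puckering amplitude goes from 0.56 Å in the chair to 0.56 Å at the top and to 0.79 Å in the twist-boat.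

The potential stands in for ωB97M-V with def2-TZVPD.

The energies follow the same path from the chair through the top to the twist-boat.

Values are gas-phase electronic energy, counted from the starting form, where nothing else is named.

The path passes through a saddle point 10.5 kcal/mol above the start in electronic energy, and the same passage carries a free energy barrier of 11.0 kcal/mol at 298 K (low modes after Grimme).

A single initial conformer underlies the barrier.

The second minimum sits 2.0 kcal/mol above the first in electronic energy. In free energy at 298 K the end lies at 2.5 kcal/mol against the start. The twist-boat faces a return barrier of 8.5 kcal/mol in electronic energy.

This is the first leg of a ring inversion; the way on to the other chair was not computed.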